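Take the groups straight from the drawing: `CS[C@@H]1[C@H](C)[C@@H:7]2[CH:6]=[N:4][C@@:5]1(C)[N:2]=[N:1]2>>CS[C@@H]1[C@H](C)[CH:7]=[CH:6][N:4]=[C:5]1C.[N:1]#[N:2]`. What sits on the reacting atoms? C5 carries a methyl group and bears no hydrogen, whereas C7 carries one hydrogen and no substituent. And next to them? C5 is bonded to a ring carbon that bears a methylthio group, and C7 is bonded to a ring carbon that bears a methyl group. Those two substituted carbons are bonded to each other. C6 carries one hydrogen, while N4, N1 and N2 carry no group at all.

Now, what kind of molecule is this? You can see that C5 and C7 are joined by three bridges of two atoms each: N2 and N1, N4 and C6, and the pair of substituted carbons. Walk from C5 through N2, N1, C7 and C6 to N4, and back to C5, and you have closed a six-membered ring. It contains a nitrogen-nitrogen double bond and a carbon-nitrogen double bond.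

The step drawn here, read from left to right, is a retro-Diels-Alder loss of dinitrogen from the bicyclic adduct of an azine and an alkene.

What must change between the two sides? C5-N2 breaks, and N1-C7 breaks. Those are the two bonds that break, and the drawing shows no new bond between separate atoms. N1 and N2 leave as `[N:1]#[N:2]`, and N2-N1 rises to a triple bond. What happens in the ring that stays behind? C5-N4 rises to a double bond. C6-N4 drops to a single bond. C7-C6 rises to a double bond.

And what do you have at the end? The organic product is `CS[C@H]1[C:5](C)=[N:4][CH:6]=[CH:7][C@H]1C`, a six-membered ring of C5, N4, C6, C7 and the two substituted carbons. The methyl group is still on C5, and C6 and C7 each still carry their hydrogen. The methylthio group and the other methyl group also stay on their ring carbons, each of which keeps its own hydrogen.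

At B3LYP-D3(BJ)/def2-SVP in the gas phase: electronic energies, counted from the minimum at the reactant end of the path; a bond's progress is the share made of its change in Wiberg bond order between the path's two ends. 6.4 kcal/mol is the barrier, -38.1 kcal/mol the reaction energy. The saddle point in numbers: C5-N2 1.82 Å (bond order 0.56) and N1-C7 1.81 Å (bond order 0.59). The 376 steps of its class, computed alike, have a median of 39% for how far the two breaking bonds have come at the saddle point, and eight of ten lie between 36% and 42%; here it is 37% on the mean: this step lies at the lower edge of that span, within a point of its end. Halved at the median of their reaction energies, -35.3 kcal/mol, these steps show a median of 38% at the saddle points of the more downhill half and of 39% in the other half: within a point of each other: in this class the two halves do not part; this step is of the more downhill half. Beside two other classes computed alike, from the most downhill on, each with its median reaction energy and the median of how far the bonds have come at its saddle points: this step's class, 376 steps: -35.3 kcal/mol, 39%; a [3,3]-sigmatropic rearrangement of an allylic cyanate or thiocyanate to an isocyanate or isothiocyanate, 168 steps: -29.7 kcal/mol, 38%; a retro-hetero-Diels-Alder loss of sulfur dioxide from a sultine to a diene, 276 steps: +7.3 kcal/mol, 55%. On a next step of this step's class allow for 3 points to either side of the class's median: eight of ten or more of its steps lie within that.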